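What sits at the reacting atoms? The left side of the step is `O=CC1(C=O)CC[C:9](=[O+:5][O-:6])CC1`, a cyclohexane ring. C9 is one of its ring carbons, and it is double-bonded to O5. O5 carries a formal positive charge and is bonded to O6, which carries a formal negative charge. Both ring positions next to C9 are methylene groups, and no hydrogen stands on C9, O5 or O6. The ring carbon across from C9 bears two aldehyde groups.

What stands on the right side? It is `O=CC1(C=O)CC[C:9]2(CC1)[O:5][O:6]2`, a spiro compound in which a six-membered carbon ring and a three-membered ring share one atom. That shared atom is C9, and O5 and O6 are the other two members of the new ring.

As drawn, from left to right, this step is a closure of a carbonyl oxide to a dioxirane.

Which bonds differ between the two drawings? C9-O6 forms, and this new bond closes the ring. C9-O5 drops to a single bond. No bond is gone altogether, and one molecule stands on each side.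

What becomes of the charges and of C9? The formal charges on O5 and O6 are absent from the product side, where C9 carries four single bonds, two of them to oxygen.

In this class one molecule becomes another; for both reaction energies the reactant side's energy is taken off the product side's: a difference between the reactant and the product, each at its lowest located minimum; the level is B3LYP-D3(BJ)/def2-SVP in the gas phase, for geometries and harmonic frequencies too; 298.15 K, every species an ideal gas at 1 atm; the entropy term means minus the temperature times the entropy of the product side less that of the reactant side, so lost entropy shows as a plus.

In electronic energy the reaction energy is -21.6 kcal/mol, in free energy -20.1 kcal/mol: this step's correction comes to +1.5 kcal/mol.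

By itself the entropy term is +1.0 kcal/mol: no molecule is gained or lost, so almost none of the free motion becomes vibration, or vibration free motion; what is left of the correction, +0.5 kcal/mol, is zero-point energy and thermal enthalpy.

Taking every class together, over 17,607 computed steps in which one molecule becomes another, none larger than 26 non-hydrogen atoms, the corrections have their median at +0.1 kcal/mol; -1.6 kcal/mol to +3.1 kcal/mol holds four in five; without a class to go by, the rule by the count of molecules gives the estimate: the electronic reaction energy itself, with a margin of 3.0 kcal/mol.

In this class by itself 32 steps are counted: a median correction of +1.1 kcal/mol, with four in five from +0.3 kcal/mol to +1.6 kcal/mol; the step told here stands inside that range.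

With the class known, add 1.1 kcal/mol to a further step's electronic reaction energy to get the one in free energy, with a margin of 0.8 kcal/mol, the greatest distance from the median inside that range; at least four in five of the counted steps lie within it; the margins told here describe the correction's spread, not the reaction energy's accuracy; this class's margin exceeds half of its median correction (0.8 kcal/mol against 1.1 kcal/mol): four in five counted steps are corrected the same way, by anything from +0.3 kcal/mol to +1.6 kcal/mol, so the class's rule gives the sign rather than the amount.

On this step the rule by the count of molecules adds nothing: -21.6 kcal/mol against -20.1 kcal/mol computed, 1.5 kcal/mol apart, inside the count's margin of 3.0 kcal/mol.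

Worked with the class's median, -21.6 kcal/mol plus 1.1 kcal/mol comes to -20.5 kcal/mol, which lies 0.4 kcal/mol from the computed -20.1 kcal/mol, inside the class's margin of 0.8 kcal/mol; here the class's rule comes nearer.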